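I start with what is drawn. In `O=c1o[cH:7][c:9](C(F)(F)F)[cH:6][cH:4]1` the ring carbon C4 sits next to the ring carbonyl, and C7 sits next to the ring oxygen. C9 stands beside C7 and carries the trifluoromethyl group, and C6 lies between C9 and C4. In `CC(=O)[C:8]#[CH:2]` the acetyl group sits on C8, while C2 is the alkyne end and carries only hydrogen.

The step as drawn is `O=c1o[cH:7][c:9](C(F)(F)F)[cH:6][cH:4]1.CC(=O)[C:8]#[CH:2]>>CC(=O)[C:8]1=[CH:2][C@H:4]2C(=O)O[C@@H:7]1[C:9](C(F)(F)F)=[CH:6]2`.

The step drawn here, read from left to right, is a Diels-Alder reaction of a 2-pyrone with an alkyne.

Two bonds form, C4-C2 and C7-C8. In the drawn product the ring carbonyl and the ring oxygen form a bridge between C4 and C7. C2 and C8 are joined by a double bond there, the acetyl group is still on C8, and C9 still has its trifluoromethyl group and is double-bonded to C6.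

The forecaster reasoned that neither partner carried a strong donor, so the barrier should sit on the high side. It reasoned that the acetyl group made C2 the more electrophilic alkyne carbon. It also reasoned that C4 was the more nucleophilic ring end. The forecaster expected C4-C2 to change first and C7-C8 to lag. It expected the trifluoromethyl group on C9 to deactivate C7 and add to that lag. The forecaster also expected a central transition state. It reasoned that no strong donor was there to support a charged intermediate, so the path should run in one stage.

Now to the numbers. The level is B3LYP-D3(BJ)/def2-SVP in the gas phase and the energies are given in electronic energy, unless something else is named; a barrier is counted from the complex of the two partners. Also, by bond order is meant the Wiberg bond order in the IAO basis, by charge the IAO charge.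

Where on the way does the top of the climb stand? The transition state lies at 42% of the stretch of the path in which the bonds change.

The atoms to watch are C4 and C2 on one side, C7 and C8 on the other.

42% into the stretch of the path in which the bonds change, the electronic energy at B3LYP-D3(BJ)/def2-SVP in the gas phase stands at 24.3 kcal/mol above the complex of the two partners; C4-C2 is 2.15 Å long (bond order 0.37), C7-C8 is 2.25 Å long (0.30).

Do C4-C2 and C7-C8 change together or one after the other? The blind forecast that C4-C2 would change before C7-C8 along the path has the numbers leaning in its favour: they put C4-C2 ahead, though not by enough on every measure for a firm call.

Next, the position of the saddle point. The blind forecast that the transition state would be central does not hold: judged by how far the bond changes have come at the transition state, 34% on average (under 40% early, over 60% late), the transition state is early; the per cent of the stretch says where it lies on the way, which is another measure.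

The blind forecast that the path would run in one stage holds: the path has a single stage.

How high is the climb? The calculation gives a barrier of 26.9 kcal/mol in electronic energy above the complex of the two partners at ωB97M-V/def2-TZVP//B3LYP-D3(BJ)/def2-SVP in the gas phase. On the path itself the figure is a barrier of 24.3 kcal/mol in electronic energy above the complex of the two partners at B3LYP-D3(BJ)/def2-SVP in the gas phase. The blind forecast of 27.0 kcal/mol for the barrier in electronic energy above the complex of the two partners at B3LYP-D3(BJ)/def2-SVP in the gas phase lies 2.7 kcal/mol over the calculated value.

The bonds to check now are C4-C2 and C7-C8.

100% into the stretch of the path in which the bonds change, the electronic energy at B3LYP-D3(BJ)/def2-SVP in the gas phase stands at 17.4 kcal/mol below the complex of the two partners; C4-C2 is 1.58 Å long (bond order 0.95), C7-C8 is 1.57 Å long (0.93).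

At 100% of that stretch the path is not yet at its end: the energy there lies 17.8 kcal/mol above the minimum at the product end of the path. The whole step comes to a reaction energy of -35.2 kcal/mol in electronic energy between the minima at the two ends of the path at B3LYP-D3(BJ)/def2-SVP in the gas phase.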